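`CCC[C:5]#[N+:6][CH-:7]/[C:2](C(F)(F)F)=[N:4]/C`

Let us start at the left of the board. C5 carries the propyl chain and is triple-bonded to N6, which bears the formal positive charge. Beside N6 sits C7, a CH with the formal negative charge. C7 is joined to C2, which carries the trifluoromethyl group and is double-bonded to N4, and N4 carries the methyl group. Here is the step as drawn: `CCC[C:5]#[N+:6][CH-:7]/[C:2](C(F)(F)F)=[N:4]/C>>CCC[c:5]1[n:6][cH:7][c:2](C(F)(F)F)[n:4]1C`. As drawn, from left to right, this step is a ring closure of a C-imidoyl nitrile ylide to an imidazole. The product on the right holds a five-membered ring. C5-N4 is the new bond.

How high is the saddle point on the way there? And once we have a height, which kind of energy is it, and from which zero do we count it? We fix our convention: the setting, unless another is named: electronic energy, ωB97M-V/def2-TZVP//B3LYP-D3(BJ)/def2-SVP, the gas phase, with a barrier measured from the reactant at its lowest located minimum.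

We begin with a 0.6 kcal/mol barrier in electronic energy above the reactant at its lowest located minimum at ωB97M-V/def2-TZVP//B3LYP-D3(BJ)/def2-SVP in the gas phase. Zero-point energy is the next term on the board, and with it we write a 0.1 kcal/mol barrier in electronic energy with zero-point energy above the reactant at its lowest located minimum at ωB97M-V/def2-TZVP//B3LYP-D3(BJ)/def2-SVP in the gas phase. On to enthalpy, where we write a -0.2 kcal/mol barrier in enthalpy above the reactant at its lowest located minimum at ωB97M-V/def2-TZVP//B3LYP-D3(BJ)/def2-SVP in the gas phase. The free energy of activation is the free-energy difference between the saddle point and the reactant, the quantity that enters the rate of a step. The calculation reports a 0.3 kcal/mol barrier in free energy (harmonic, 1 atm) above the reactant at its lowest located minimum at ωB97M-V/def2-TZVP//B3LYP-D3(BJ)/def2-SVP in the gas phase. Now the low modes get their own treatment, and the board carries a 0.4 kcal/mol barrier in free energy (low modes after Grimme, 1 atm) above the reactant at its lowest located minimum at ωB97M-V/def2-TZVP//B3LYP-D3(BJ)/def2-SVP in the gas phase. Turning to the standard state, we have a 0.3 kcal/mol barrier in free energy (harmonic, 1 M) above the reactant at its lowest located minimum at ωB97M-V/def2-TZVP//B3LYP-D3(BJ)/def2-SVP in the gas phase, and beside it a 0.4 kcal/mol barrier in free energy (low modes after Grimme, 1 M) above the reactant at its lowest located minimum at ωB97M-V/def2-TZVP//B3LYP-D3(BJ)/def2-SVP in the gas phase.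

From where do we count? There is one reactant here, and up to now every barrier has stood on the reactant at its lowest located minimum. The path has a minimum at its reactant end, a starting point of its own, and from there we write a 0.6 kcal/mol barrier in electronic energy above the minimum at the reactant end of the path at ωB97M-V/def2-TZVP//B3LYP-D3(BJ)/def2-SVP in the gas phase.

Where does the step lead? The ring closure has a reaction energy of -69.6 kcal/mol in electronic energy between the minima at the two ends of the path at ωB97M-V/def2-TZVP//B3LYP-D3(BJ)/def2-SVP in the gas phase. The same path also carries a reaction energy of -61.5 kcal/mol in electronic energy between the minima at the two ends of the path at B3LYP-D3(BJ)/def2-SVP in the gas phase.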